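The forecaster saw the structures of one reaction, the bonds that change in it, the level and the medium, and it saw no number of the calculation. The reaction as drawn is `CC1(C)CCCC(C)=C1/C=C/[C@@:3]([O:9][C:5](=[O:7])C)([CH3:1])c1c(cccc1)OC>>C1(/C=C/[C:3](=[CH2:1])c2ccccc2OC)=C(C)CCCC1(C)C.[C:5](=[O:9])([OH:7])C`.

In kind, the step is a loss of acetic acid from an acetate.

In the reactant, C3 bears O9 of the acetate group, the methyl carbon C1, an aryl ring with an ortho methoxy group, and an alkenyl chain that joins a cyclohexene ring. Between the two drawings O7-H1 forms, C3-O9 and C1-H1 break, C3-C1 rises to a double bond, C5-O7 falls to a single bond and O9-C5 becomes a double bond.

The forecaster reasoned that O7 would reach back and take H1 from C1 as C3-O9 broke. It pictured a strongly polar transition state resembling an ion pair of an acetate unit and a carbocation at C3. It reasoned that C3 would carry positive charge well as a tertiary, benzylic and allylic centre. The forecaster thought that the ortho methoxy group would donate electrons, and it thought that the charge would spread along the dienyl system. Each of these stabilisations was thought to reduce the barrier considerably. The forecaster judged that charge separation in the gas phase would carry a cost of its own. The forecaster expected C3-O9 to be far advanced at the saddle point and longer than in less stabilised esters. The forecaster expected C1-H1 to be moderately stretched, and it reasoned that the acidity of the methyl hydrogens would develop late.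

The origin of the energies and coordinates is OrbMol v2, which is a neural network potential. The potential was built to copy ωB97M-V with def2-TZVPD. A small network taught on like steps at the potential's target DFT level corrected each electronic energy. The scale is gas-phase electronic energy, from the minimum on the reactant side.

The first question is the height of the step. For this step, the calculation yields an activation barrier of 39.6 kcal/mol. The blind forecast of 30.0 kcal/mol for the barrier proved 9.6 kcal/mol too low. The energy balance of the step comes to a 4.9 kcal/mol reaction energy between the two end minima, the products lying together as one complex. The barrier is that of one initial conformer.

The geometry comes next. GFN2-xTB gave the bond orders, of Wiberg's kind. The bond to C3 is the one to take up now, and the calculation finds C3-O9 measuring 1.46 Å at the reactant end of the path and C3-O9 measuring 2.39 Å at the saddle point. The forecast of 2.45 Å for C3-O9 turned out 0.06 Å too long. The same geometry carries a C3-O9 bond order of 0.12.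

C5 is bonded to both O9 and O7. Its two contacts appear as an O9-C5 bond order of 1.52 and a C5-O7 bond order of 1.42. Between the two carbons that end up doubly bonded, the computed structure has a C3-C1 bond order of 1.25. Around H1, the computation shows O7-H1 of length 1.53 Å in the transition structure and an O7-H1 bond order of 0.20. The acid on the other side of the step shows O7-H1 of length 0.98 Å in the path's last minimum.

C1-H1 comes up now. Its computed structure has a C1-H1 bond order of 0.64 at the saddle point. The lengths are C1-H1 measuring 1.09 Å in the path's first minimum and C1-H1 measuring 1.19 Å at the saddle. The forecast of 1.22 Å for C1-H1 was 0.03 Å too long. Zero-point energy is left out of the electronic energies, while a hydrogen moves in this step.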